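`[CH:4]#[N+:8][O-:1].C[C:5](c1ncco1)=[S:2]>>C[C@@:5]1(c2ncco2)[O:1][N:8]=[CH:4][S:2]1`

`Br[C:4]#[N+:8][O-:1].C[C:5](c1ncco1)=[S:2]>>C[C@:5]1(c2ncco2)[O:1][N:8]=[C:4](Br)[S:2]1`

Taken from left to right as drawn, the one reaction is a 1,3-dipolar cycloaddition of a nitrile oxide to a thiocarbonyl group and so is the other.

A single group separates the two reactions: the hydrogen member has a hydrogen atom on C4 where the bromo member has a bromine atom. On the left-hand side of each reaction stand two molecules. One is a nitrile oxide, a chain of the three atoms C4, N8 and O1, with a triple bond C4-N8, a positive formal charge on N8 and a negative one on O1. The other, the same in both members, is a thioketone whose C5 carries a methyl group and an oxazole ring and is double-bonded to S2. On the right-hand side stands one molecule, with a five-membered ring of C5, O1, N8, C4 and S2. This ring has two bonds that the left-hand side lacks, C4-S2 and O1-C5. C4-N8 is a double bond there, S2-C5 drops to a single bond, and the formal charges on N8 and O1 are gone. The changed group sits directly on C4, an atom whose bonds change: on the left-hand side at the end of the nitrile oxide, on the right-hand side on the ring carbon between N8 and S2.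

Both reaction energies are defined alike: the difference between the separate, relaxed molecules of the two sides, with the left-hand side subtracted; what is compared throughout is the electronic reaction energy at B3LYP-D3(BJ)/def2-SVP; in the solvent model no structure is relaxed again: reactants and products stand as optimised in the gas phase; lower means more negative or less positive, and a lower member is named only where the two differ by more than 1.0 kcal/mol. The reaction energies in the gas phase are -35.1 kcal/mol (the hydrogen member) and -40.5 kcal/mol (the bromo member); the difference comes to 5.4 kcal/mol, and the lower value belongs to the bromo member. In a conductor-like polarizable continuum model of toluene, -34.1 kcal/mol is computed as the reaction energy of the hydrogen member, -39.3 kcal/mol as that of the bromo member; the bromo member's reaction energy is the lower of the two, by 5.2 kcal/mol. Run the bromo member's reaction forwards and the hydrogen member's backwards, on paper: the energy of that exchange is the bromo member's reaction energy less the hydrogen member's. The step from the gas phase to the conductor-like model of toluene changes the reaction energy of the hydrogen member by +1.0 kcal/mol and that of the bromo member by +1.2 kcal/mol; that takes the difference from -5.4 kcal/mol to -5.2 kcal/mol: a change of 0.2 kcal/mol. Within the class (83 counted pairs from 59 reactions), by size, reaction energies shift by 1.0 kcal/mol in the median and differences change by 0.1 kcal/mol; eight in ten differences change by no more than 0.5 kcal/mol; for the 55 pairs that can be ranked in the gas phase, the ranking in the conductor-like model of toluene is the same in 53, reversed in none and too close to call in 2; this pair is part of that count. For a pair of the class that was not counted, the difference in the gas phase is kept as the estimate in the conductor-like model of toluene, with 0.5 kcal/mol either way covering eight cases out of ten; in 53 of the 55 ranked pairs the lower member stays the same; the 0.1 kcal/mol of a difference compares with 1.0 kcal/mol for a reaction energy on its own: at least double; whether the continuum model is right in itself, these counts do not say. This pair's own difference changes by 0.2 kcal/mol between the two settings, within the rule's 0.5 kcal/mol; in the gas phase as in the conductor-like model of toluene, the lower reaction energy belongs to the bromo member.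

How often such an estimate holds was counted on some computed cases of the class; for further cases it may hold less often.

With the geometries unchanged, a better level, ωB97M-V/def2-TZVP, gives gas-phase reaction energies of -43.5 kcal/mol for the hydrogen member and -50.1 kcal/mol for the bromo member.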